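`C[C:1](=[CH2:7])[O:4][CH2:8]/[CH:9]=[CH:3]/C(=O)C(F)(F)F`

I start with the bonds. C7-C3 forms. O4-C8 breaks. Those two are the events that rebuild the skeleton of `C[C:1](=[CH2:7])[O:4][CH2:8]/[CH:9]=[CH:3]/C(=O)C(F)(F)F` into `C[C:1]([CH2:7][C@H:3](C(=O)C(F)(F)F)[CH:9]=[CH2:8])=[O:4]`.

The rest is bookkeeping along the chain. C7-C1 drops to a single bond. C1-O4 rises to a double bond, and a ketone stands where the enol ether stood. C9-C3 drops to a single bond. C8-C9 rises to a double bond, and a vinyl group appears. I trace the reacting atoms: C7, C1, O4, C8, C9, C3, and back to C7. That is a ring of six atoms at the transition state, and the optimised saddle point has it as a chair. C3 carries the trifluoroacetyl group and becomes a stereocentre.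

One molecule, one step, one saddle point. How high is it? And what do I mean by high? From which minimum do I count? With which method on these geometries? In which medium?

I fix a convention before I quote anything: barriers are counted from the reactant at its lowest located minimum; unless something else is named they are given in electronic energy, in the gas phase, at ωB97M-V/def2-TZVP//B3LYP-D3(BJ)/def2-SVP.

With that fixed, the calculation finds a barrier in electronic energy above the reactant at its lowest located minimum at ωB97M-V/def2-TZVP//B3LYP-D3(BJ)/def2-SVP in the gas phase that comes to 34.3 kcal/mol.

Now the starting point. The path from the saddle point ends at a minimum of its own on the reactant side. Counting from there, I get a barrier in electronic energy above the minimum at the reactant end of the path at ωB97M-V/def2-TZVP//B3LYP-D3(BJ)/def2-SVP in the gas phase that comes to 28.7 kcal/mol.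

Next the method. I freeze the geometries and change only the energy evaluation: keeping the structures of the saddle point and of the minima on both sides as B3LYP-D3(BJ)/def2-SVP gave them, the barrier in electronic energy above the reactant at its lowest located minimum in the gas phase is 27.9 kcal/mol at B3LYP-D3(BJ)/def2-SVP, 33.9 kcal/mol at M06-2X/6-311+G(d,p), 33.4 kcal/mol at ωB97X-D/6-311+G(d,p), 34.6 kcal/mol at ωB97X-D/def2-TZVP and 34.3 kcal/mol at ωB97M-V/def2-TZVP.

I take each shift against the level of the geometry in turn. Set against B3LYP-D3(BJ)/def2-SVP, M06-2X/6-311+G(d,p)//B3LYP-D3(BJ)/def2-SVP raises the barrier, counted from the reactant at its lowest located minimum, by 6.0 kcal/mol, both in electronic energy in the gas phase. Set against B3LYP-D3(BJ)/def2-SVP, ωB97X-D/6-311+G(d,p)//B3LYP-D3(BJ)/def2-SVP raises the barrier, counted from the reactant at its lowest located minimum, by 5.4 kcal/mol, both in electronic energy in the gas phase. Set against B3LYP-D3(BJ)/def2-SVP, ωB97X-D/def2-TZVP//B3LYP-D3(BJ)/def2-SVP raises the barrier, counted from the reactant at its lowest located minimum, by 6.7 kcal/mol, both in electronic energy in the gas phase.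

What is left is the surroundings of the molecule. I go through them one by one. Going from the gas phase to a conductor-like polarizable continuum model of toluene at B3LYP-D3(BJ)/def2-SVP, in electronic energy, moves the barrier, counted from the reactant at its lowest located minimum, by 0.5 kcal/mol, which counts as about the same. Going from the gas phase to the SMD (solvation model based on density) continuum model of toluene at B3LYP-D3(BJ)/def2-SVP, in electronic energy, moves the barrier, counted from the reactant at its lowest located minimum, by 0.1 kcal/mol, which counts as about the same. Going from the gas phase to a conductor-like polarizable continuum model of acetonitrile at B3LYP-D3(BJ)/def2-SVP, in electronic energy, moves the barrier, counted from the reactant at its lowest located minimum, by 1.0 kcal/mol, which counts as about the same. Going from the gas phase to the SMD (solvation model based on density) continuum model of acetonitrile at B3LYP-D3(BJ)/def2-SVP, in electronic energy, moves the barrier, counted from the reactant at its lowest located minimum, by 0.6 kcal/mol, which counts as about the same.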